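Which bonds have to be made and broken in `COC(=O)c1ccc([C@H:7]2[CH:3]=[CH:1][CH2:2][C:8](=O)[O:9]2)cc1>>COC(=O)c1ccc(/[CH:7]=[CH:3]\[CH:1]=[CH2:2])cc1.O=[C:8]=[O:9]`? Two bonds break, C2-C8 and C7-O9, and no bond forms between atoms that were unbonded.

What do those two bonds hold together? Both belong to one six-membered ring, which reads round as C7, C3, C1, C2, C8, O9 and back to C7. C8 bears a carbonyl oxygen outside the ring and O9 joins C8 to C7, so the ring is a lactone. C1 and C3 share the ring's one carbon-carbon double bond, C2 is a methylene, and C7 is a stereocentre that bears one hydrogen and the aryl group.

What leaves the ring? Cutting C2-C8 and C7-O9 frees C8 with both of its oxygens, and that unit is carbon dioxide, `O=[C:8]=[O:9]`. O9-C8 rises to a double bond in it.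

What stays behind? The four carbons C7, C3, C1 and C2 remain as an open chain, `[CH2:2]=[CH:1]/[CH:3]=[CH:7]\c1ccc(C(=O)OC)cc1`. C2 has lost its bond to C8 and C7 has lost its bond to O9. C2-C1 rises to a double bond, C3-C7 rises to a double bond, and C1-C3 drops to a single bond. The chain is a diene, with C2 as its methylene end and C7 as the carbon that bears the aryl group.

What else changes in the drawing? C7 is no stereocentre in the diene, and C3-C7 is drawn with the aryl group and C1 on the same side. The benzene ring and its methyl ester group, para to C7, carry no label and keep all their bonds as drawn.

Each number in a solvent rests on single points at the gas-phase geometries, in electronic energy at B3LYP-D3(BJ)/def2-SVP, and is set against the gas phase; the barrier is counted from the minimum at the reactant end of the path; up to 0.5 kcal/mol counts as about the same. The calculation gives the loss of carbon dioxide a barrier of 37.5 kcal/mol in the gas phase.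

With the conductor-like model, acetonitrile lowers the barrier by 2.2 kcal/mol; toluene lowers it by 1.1 kcal/mol. With SMD, acetonitrile lowers the barrier by 1.5 kcal/mol; toluene lowers it by 0.5 kcal/mol: the second counts as about the same as in the gas phase. The two continuum models part most for acetonitrile: SMD gives a barrier 0.7 kcal/mol higher than the conductor-like model.

By charge is meant the IAO charge. The labelled atoms are the ring atoms of the lactone as drawn, C7, C3, C1, C2, C8 and O9, and at them C2-C8 and C7-O9 break, C2-C1, C3-C7 and O9-C8 rise to double bonds, and C1-C3 drops to a single bond. The labelled atoms bear about as much charge, whatever its sign, at the transition state as at the reactant end of the path. Of every 100 steps computed alike whose labelled atoms bear about as much charge, signs aside, at the transition state, acetonitrile in the conductor-like model lowers the barrier in 51, leaves it about the same in 33 and raises it in 16: this step is one of the 51 with the lower barrier; in SMD acetonitrile lowers this step's barrier. B3LYP-D3(BJ)/def2-SVP puts this step's gas-phase barrier too low: on the same geometries ωB97M-V/def2-TZVP gives 45.5 kcal/mol.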